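`CC(C)/[CH:8]=[S+:6]/[O-:3].Fc1cccc([C:1]#[CH:4])c1`

Bonds to make: C8-C4 forms and O3-C1 forms, and these two new bonds tie the two molecules into one ring. Nothing is drawn as breaking outright. In the same step, C8-S6 drops to a single bond and C4-C1 goes from a triple to a double bond. The whole change, with labels: `CC(C)/[CH:8]=[S+:6]/[O-:3].Fc1cccc([C:1]#[CH:4])c1>>CC(C)[C@H:8]1[S:6][O:3][C:1](c2cccc(F)c2)=[CH:4]1`.

Now the molecules, one at a time. The first is `CC(C)/C=[S+]/[O-]`, labelled `CC(C)/[CH:8]=[S+:6]/[O-:3]`. Its reacting part is a chain of three atoms, C8, S6 and O3. Sulfur is drawn with a formal positive charge and oxygen with a formal negative charge, and the molecule is neutral overall. C8 carries one hydrogen and an isopropyl group, and that isopropyl group stands trans to O3. S6 has no substituent besides C8 and O3.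

The second is `C#Cc1cccc(F)c1`, labelled `Fc1cccc([C:1]#[CH:4])c1`, a fluorinated phenylacetylene and a terminal alkyne. C4 is the end carbon and carries the hydrogen. C1 is the inner carbon and carries the phenyl ring, with fluorine meta to the point where C1 is attached.

The product is `CC(C)[C@@H]1C=C(c2cccc(F)c2)OS1`, labelled `CC(C)[C@H:8]1[S:6][O:3][C:1](c2cccc(F)c2)=[CH:4]1`. It has a five-membered ring: going round, C8, S6, O3, C1, C4, and back to C8. The drawn formal charges are gone, and the ring holds one carbon-carbon double bond, between C1 and C4. The isopropyl group stays on C8, which also keeps its hydrogen and is now a stereocentre, bonded to both S6 and C4. The fluorophenyl group stays on C1, so that carbon bears the aryl ring and O3 as well as its double bond. C4 keeps its hydrogen.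

For this reaction's class there is a card, counted over 44 reactions that we computed ourselves; as drawn, each is a 1,3-dipolar cycloaddition of a sulfine (a thiocarbonyl oxide) to an alkyne, and each has a path that joins its two ends; all of them are computed here along the path that bonds the substituted carbon of the alkyne to the oxygen end of the dipole, and vary in the group trans to the oxygen on the thiocarbonyl S-oxide's hydrogen-bearing carbon and in the group on the triple bond; of this reaction the same holds, and the card was counted without it. A barrier counts from the separated molecules; all energies are electronic, at ωB97M-V/def2-TZVP//B3LYP-D3(BJ)/def2-SVP in the gas phase. On the card the middle eight tenths of the barriers run from 15.9 kcal/mol to 20.4 kcal/mol, around a median of 17.9 kcal/mol: that median is the estimate for this reaction. The card's test on itself: each member is left out in turn and given the median of the others; the mean absolute error is 1.3 kcal/mol, and 75% of the estimates lie within two kcal/mol. This reaction's barrier from the calculation itself is 20.8 kcal/mol. Against the card's middle eight tenths this barrier lies over the span's upper end. The estimate is 2.9 kcal/mol too low; this miss is larger than the card's mean error, 1.3 kcal/mol. At the saddle point, for C8-C4 eight of ten of the card's reactions have 2.06 Å to 2.24 Å; their median, the estimate, is 2.10 Å, and the calculation gives 2.07 Å, 0.03 Å from it; for O3-C1 eight of ten of the card's reactions have 2.13 Å to 2.42 Å; their median, the estimate, is 2.36 Å, and the calculation gives 2.51 Å, 0.15 Å from it. Which of the two forming bonds is the longer, the estimate has right: O3-C1. Judged by how far the bond changes have come, the transition state is early.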